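In the drawing `COC[C@@H:3]1[CH:1]=[C:5](C)[O:9]1>>COC/[CH:3]=[CH:1]\[C:5](C)=[O:9]`, C3 carries a methoxymethyl group and one hydrogen, C5 carries a methyl group, and C1 carries one hydrogen.

As drawn, from left to right, this step is a four-electron ring opening of a 2H-oxete.

The reactant is a four-membered ring of three carbons and one oxygen, with one carbon-carbon double bond in it. Inside that ring, O9 is bonded to both C3 and C5, and the double bond joins C1 and C5. C3 is the saturated ring carbon and the stereocentre of the molecule. The product is an open-chain enone, a methyl ketone with O9 as the carbonyl oxygen on C5. O9-C3 breaks, and the ring opens. No new link between two atoms appears; the other changes are in bond type: O9-C5 rises to a double bond, C1-C3 rises to a double bond, and C5-C1 drops to a single bond. The stereocentre at C3 is gone: in the product C3 is an alkene carbon, and its methoxymethyl group stands cis to C5 across C1-C3.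

Each reaction energy is taken between the reactant and the product, each at its lowest located minimum; the energies are electronic, in the gas phase; both levels are run on one set of geometries, from B3LYP-D3(BJ)/def2-SVP.

The reaction energy of this step is -27.3 kcal/mol at B3LYP-D3(BJ)/def2-SVP, -24.5 kcal/mol at ωB97M-V/def2-TZVP; the shift is +2.8 kcal/mol.

In this class, with 319 steps counted, the median shift is +4.3 kcal/mol, with eight of ten between +2.6 kcal/mol and +5.8 kcal/mol; among those counted, this step lies inside that span.

Given a further step of the class, the estimate of the reaction energy at ωB97M-V/def2-TZVP is the value at B3LYP-D3(BJ)/def2-SVP plus 4.3 kcal/mol; 1.7 kcal/mol is the margin (how far that span reaches from its median); what the margin covers is the shift's spread among the counted steps, not the error of either level.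

On this step: -27.3 kcal/mol plus 4.3 kcal/mol gives -23.0 kcal/mol; the value computed at ωB97M-V/def2-TZVP is -24.5 kcal/mol; the difference, 1.5 kcal/mol, is inside the margin.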